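Groups first, from `C[C:3](F)=[C:6]=O.CCC[CH:7]=[O:2]>>CCC[C@H:7]1[C@@:3](C)(F)[C:6](=O)[O:2]1`. In `C[C:3](F)=[C:6]=O`, C3 carries a methyl group and a fluorine and is doubly bonded to C6, which carries the carbonyl oxygen. In `CCC[CH:7]=[O:2]`, C7 carries a propyl chain and a hydrogen and is doubly bonded to O2. The product `CCC[C@@H:7]1[O:2][C:6](=O)[C@:3]1(C)F` is a four-membered ring made of C3, C6, O2 and C7. Two bonds form: C3-C7 and C6-O2. C3-C6 drops to a single bond, and so does C7-O2.

From these structures the forecaster pictured one concerted but strongly asynchronous event. The forecaster reasoned that O2 would act as the nucleophile and bond to C6 ahead of the closing of C3-C7. Fluorine on C3 should make C6 more electrophilic and help that attack, but the methyl and fluorine on C3 should slightly hinder the closure. The forecaster judged the aldehyde oxygen a modest nucleophile with no acid to assist it, and it expected the barrier to reflect that. Trading two pi bonds for two sigma bonds should be strongly favourable. The four-membered ring should take back a large part of that gain. The forecaster thought that the methyl and fluorine on C3 would nudge the balance further downhill, and it expected a clearly exothermic step.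

Now the numbers. Unless something else is named, an energy here is an electronic energy at ωB97M-V/def2-TZVP on geometries from B3LYP-D3(BJ)/def2-SVP in the gas phase, and a barrier is counted from the separated molecules. For the climb to the saddle point the calculation gives a 17.6 kcal/mol barrier in electronic energy above the separated molecules at ωB97M-V/def2-TZVP//B3LYP-D3(BJ)/def2-SVP in the gas phase. The blind forecast of 31.0 kcal/mol for the barrier in electronic energy above the separated molecules at ωB97M-V/def2-TZVP//B3LYP-D3(BJ)/def2-SVP in the gas phase was 13.4 kcal/mol too high. Across the whole step the calculation finds a reaction energy in electronic energy between the separate, relaxed molecules of the two sides at ωB97M-V/def2-TZVP//B3LYP-D3(BJ)/def2-SVP in the gas phase that comes to -47.2 kcal/mol. On the reaction energy, the blind forecast of -22.0 kcal/mol for the reaction energy in electronic energy between the separate, relaxed molecules of the two sides at ωB97M-V/def2-TZVP//B3LYP-D3(BJ)/def2-SVP in the gas phase was 25.2 kcal/mol too high.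

Back to the same saddle point, one kind of energy at a time. First comes an 18.8 kcal/mol barrier in electronic energy with zero-point energy above the separated molecules at ωB97M-V/def2-TZVP//B3LYP-D3(BJ)/def2-SVP in the gas phase. Enthalpy then brings an 18.1 kcal/mol barrier in enthalpy above the separated molecules at ωB97M-V/def2-TZVP//B3LYP-D3(BJ)/def2-SVP in the gas phase.

The free energy of activation is the difference in Gibbs free energy between the saddle point and the separated molecules in their standard state.

The calculation has a 31.7 kcal/mol barrier in free energy (harmonic, 1 atm) above the separated molecules at ωB97M-V/def2-TZVP//B3LYP-D3(BJ)/def2-SVP in the gas phase. A different treatment of the low modes gives a 32.3 kcal/mol barrier in free energy (low modes after Grimme, 1 atm) above the separated molecules at ωB97M-V/def2-TZVP//B3LYP-D3(BJ)/def2-SVP in the gas phase. Switching the standard state instead gives a 29.8 kcal/mol barrier in free energy (harmonic, 1 M) above the separated molecules at ωB97M-V/def2-TZVP//B3LYP-D3(BJ)/def2-SVP in the gas phase. Making both switches gives a 30.4 kcal/mol barrier in free energy (low modes after Grimme, 1 M) above the separated molecules at ωB97M-V/def2-TZVP//B3LYP-D3(BJ)/def2-SVP in the gas phase. For the shift itself, going from electronic energy to free energy (harmonic, 1 M) at B3LYP-D3(BJ)/def2-SVP in the gas phase raises the barrier, counted from the separated molecules, by 12.2 kcal/mol.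

Now keep the geometries and vary the method. The barrier in electronic energy above the separated molecules in the gas phase, always with the saddle point and the minima on both sides as optimised at B3LYP-D3(BJ)/def2-SVP, comes to 12.0 kcal/mol at B3LYP-D3(BJ)/def2-SVP, 14.5 kcal/mol at M06-2X/6-31G(d), 17.5 kcal/mol at M06-2X/def2-TZVP, 18.6 kcal/mol at ωB97X-D/6-311+G(d,p) and 17.6 kcal/mol at ωB97M-V/def2-TZVP. Taking the shifts one at a time, in electronic energy in the gas phase, the change from B3LYP-D3(BJ)/def2-SVP to M06-2X/6-31G(d)//B3LYP-D3(BJ)/def2-SVP raises the barrier, counted from the separated molecules, by 2.5 kcal/mol. Likewise, in electronic energy in the gas phase, the change from B3LYP-D3(BJ)/def2-SVP to M06-2X/def2-TZVP//B3LYP-D3(BJ)/def2-SVP raises the barrier, counted from the separated molecules, by 5.5 kcal/mol. And finally, in electronic energy in the gas phase, the change from B3LYP-D3(BJ)/def2-SVP to ωB97X-D/6-311+G(d,p)//B3LYP-D3(BJ)/def2-SVP raises the barrier, counted from the separated molecules, by 6.6 kcal/mol.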